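Take the drawing and read off the groups on and next to the reacting atoms: `C/[C:9](=[CH:5]/[CH:1]=[N:3]/C(F)F)[O:8][SiH:2](C)C>>C[C:9](/[CH:5]=[CH:1]\[N:3](C(F)F)[SiH:2](C)C)=[O:8]`. The step drawn here, read from left to right, is a 1,5-shift of a silyl group from oxygen to nitrogen. What sits on silicon? On the left, Si2 carries a hydrogen and two methyl groups and is bonded to O8. What stands next to O8? C9, which bears a methyl group and is double-bonded to C5. From C5 the chain runs to C1, each of these two carbons bearing one hydrogen, and C1 is double-bonded to N3, which bears a difluoromethyl group. You are looking at a silyl enol ether whose other end is an imine. What molecule stands on the right? A methyl ketone: C9 bears the methyl group and a double bond to O8, and its chain runs through C5 and C1 to N3, a nitrogen with three single bonds, to C1, the difluoromethyl group and Si2. Which bonds are new, and which are gone? N3-Si2 forms and O8-Si2 breaks, as Si2 passes from O8 to N3. Along the chain, C9-O8 rises to a double bond, C1-C5 rises to a double bond, N3-C1 drops to a single bond and C5-C9 drops to a single bond. The comparison is of electronic energies in the gas phase; the geometries come from B3LYP-D3(BJ)/def2-SVP and stay the same at both levels; a reaction energy is the difference between the reactant and the product, each at its lowest located minimum. The reaction energy of this step is -0.8 kcal/mol at B3LYP-D3(BJ)/def2-SVP, 0.4 kcal/mol at B3LYP-D3(BJ)/def2-TZVP: a shift of +1.2 kcal/mol; the reaction energy's sign turns between the two levels. Among the 38 steps counted for this class, the shift has a median of +1.5 kcal/mol, eight of ten from +1.1 kcal/mol to +2.2 kcal/mol; this step is among those counted and lies inside that span. On a further step of the class, the reaction energy at B3LYP-D3(BJ)/def2-TZVP is estimated as the one at B3LYP-D3(BJ)/def2-SVP plus 1.5 kcal/mol, usually to within 0.7 kcal/mol, that span's farthest reach from its median; such a margin covers the move from one level to the other and says nothing of the error left at the second. Worked on this step, -0.8 kcal/mol plus 1.5 kcal/mol makes 0.7 kcal/mol, where B3LYP-D3(BJ)/def2-TZVP gives 0.4 kcal/mol; the difference, 0.3 kcal/mol, is inside the margin; taken over unchanged, the value at B3LYP-D3(BJ)/def2-SVP would lie 1.2 kcal/mol from the one at B3LYP-D3(BJ)/def2-TZVP.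

How often such an estimate holds was counted on some computed cases of the class; for further cases it may hold less often.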